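Take the anion as it stands at the reactant end of the path, with every bond where the drawing puts it: `Cc1cc[c:5]([C:8]([N-:9][O:1][C:4](C)=O)=[O:2])cc1`. A benzene ring carries a methyl group and, through the ring carbon C5, the carbonyl carbon C8. C8 has a double bond to O2 and a single bond to N9. N9 bears the negative charge as drawn and is also bonded to O1, and O1 is bonded to C4, the carbonyl carbon of an acetyl group. The chain of atoms that matters runs C5, C8, N9, O1, C4.

The step as drawn is `Cc1cc[c:5]([C:8]([N-:9][O:1][C:4](C)=O)=[O:2])cc1>>C[C:4](=O)[O-:1].Cc1cc[c:5]([N:9]=[C:8]=[O:2])cc1`. As drawn, from left to right, this step is a Lossen rearrangement of an O-acyl hydroxamate anion to an isocyanate and a carboxylate ion.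

Compare the two sides atom by atom. On the right, the ring carbon C5 is bonded to N9 and has lost its link to C8. So C5-N9 forms and C5-C8 breaks. N9-O1 breaks as well, and O1 goes off with C4 as a negative ion, carrying the charge that N9 held on the left. C8 stays bonded to N9 and to O2, and C8-N9 rises to a double bond. That makes one bond that forms and two that break. The ring and its methyl group are drawn alike on both sides.

Three things stay open from the drawing alone: the height of the climb, the place of its top, and the sequence of the bond changes. By bond order is meant the Wiberg bond order in the IAO basis. Barriers are counted from the minimum at the reactant end of the path; unless something else is named they are given in electronic energy, in a conductor-like polarizable continuum model of water, at B3LYP-D3(BJ)/ma-def2-SVP (with p functions on hydrogen); the geometries were optimised in that medium too.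

On the climb, the atoms to look at are N9, O1 and C5. At 25% of the stretch of the path in which the bonds change the electronic energy at B3LYP-D3(BJ)/ma-def2-SVP (with p functions on hydrogen) in a conductor-like polarizable continuum model of water is 21.1 kcal/mol above the minimum at the reactant end of the path, with C5-N9 at 2.12 Å (bond order 0.15), C5-C8 at 1.55 Å (0.83), N9-O1 at 1.93 Å (0.53).

Where does the transition state lie? The transition state comes at 39% of the stretch of the path in which the bonds change.

How far have the three bonds gone by then, counted by bond order? The three forming and breaking bonds have made 46% of their change in bond order at the transition state, on average: by that measure (under 40% early, over 60% late) it is central; where it lies on the way, in per cent of the stretch, is another measure.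

How high is that point? The computed path carries a 25.4 kcal/mol barrier in electronic energy above the minimum at the reactant end of the path at B3LYP-D3(BJ)/ma-def2-SVP (with p functions on hydrogen) in a conductor-like polarizable continuum model of water. Beside it stands a 29.6 kcal/mol barrier in electronic energy above the minimum at the reactant end of the path at ωB97M-V/def2-TZVP//B3LYP-D3(BJ)/ma-def2-SVP (with p functions on hydrogen) in a conductor-like polarizable continuum model of water.

The path runs in one stage. Do the bonds change together or one after the other? Along the path N9-O1 changes before C5-N9, and along the path N9-O1 changes before C5-C8.

And how do they stand against each other at the transition state itself? N9-O1 is further along than C5-N9 at the transition state, and at the transition state, C5-C8 is less advanced than N9-O1.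

Now turn to C5 and the two atoms that share it, N9 and C8. At 76% of the stretch of the path in which the bonds change the electronic energy at B3LYP-D3(BJ)/ma-def2-SVP (with p functions on hydrogen) in a conductor-like polarizable continuum model of water is 3.5 kcal/mol below the minimum at the reactant end of the path, with C5-N9 at 1.49 Å (bond order 0.87), C5-C8 at 1.94 Å (0.14), N9-O1 at 2.59 Å (0.01).

The point at 76% of that stretch is not the path's end: its energy stands 31.9 kcal/mol above the minimum at the product end of the path. The step has a reaction energy in electronic energy between the minima at the two ends of the path at B3LYP-D3(BJ)/ma-def2-SVP (with p functions on hydrogen) in a conductor-like polarizable continuum model of water that comes to -35.4 kcal/mol.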